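`CC[C@@:2]1(C2CCCC2)[CH2:6][C:4](=O)[O:9]1>>CC[C:2](C1CCCC1)=[CH2:6].O=[C:4]=[O:9]`

`CC[C@@:2]1(CC(=O)OC)[CH2:6][C:4](=O)[O:9]1>>CC[C:2](CC(=O)OC)=[CH2:6].O=[C:4]=[O:9]`

Each of the two reactions drawn here, read from left to right, is a loss of carbon dioxide from a beta-lactone ([2+2] cycloreversion to an alkene).

The single change between the two structures sits on C2: the cyclopentyl member carries a cyclopentyl ring there, and the (methoxycarbonyl)methyl member carries a (methoxycarbonyl)methyl group, a methylene carbon bound to a methyl ester. Each reactant is a four-membered lactone ring of three carbons and one oxygen. In both, C2 also bears an ethyl group and is bound to the ring oxygen O9 and to the ring methylene C6; C6 is bound to the carbonyl carbon C4, and C4 is bound to O9. In both reactions C6-C4 breaks and C2-O9 breaks; no bond forms between atoms that were apart. C6-C2 rises to a double bond, and O9-C4 rises to a double bond. The changed group is attached directly to C2, an atom of a breaking bond. In the (methoxycarbonyl)methyl member the ester function stands one methylene away from C2, and none of its bonds changes. The products are carbon dioxide, made up of C4, O9 and the carbonyl oxygen, and an alkene whose double bond joins the methylene C6 to C2, which keeps the ethyl group and the changed group.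

For either member a barrier is the height above the reactant at its lowest located minimum; every barrier below is an electronic energy at B3LYP-D3(BJ)/def2-SVP; one set of geometries, from the gas phase, serves both media; which barrier is the lower is said only for gaps over 1.0 kcal/mol. The cyclopentyl member's barrier stands at 31.9 kcal/mol and the (methoxycarbonyl)methyl member's at 35.1 kcal/mol in the gas phase: the cyclopentyl member has the lower one, by 3.2 kcal/mol. In a conductor-like polarizable continuum model of toluene one finds a barrier of 29.7 kcal/mol for the cyclopentyl member and of 33.0 kcal/mol for the (methoxycarbonyl)methyl member; the cyclopentyl member's is the lower by 3.3 kcal/mol. With the change of medium the cyclopentyl member's barrier moves by -2.2 kcal/mol and the (methoxycarbonyl)methyl member's by -2.1 kcal/mol; with its sign, as the (methoxycarbonyl)methyl member's barrier less the cyclopentyl member's, the gap reads +3.2 kcal/mol and then +3.3 kcal/mol: a move of 0.1 kcal/mol. Across 196 counted pairs of 106 reactions in this class, the same change of medium moves a barrier by 2.2 kcal/mol in the median and a pair's gap by 0.8 kcal/mol, sizes without sign; eight of ten gaps move by 1.6 kcal/mol or less; among the 151 pairs with a called gap in the gas phase the order is the same in the conductor-like model of toluene for 145, the other way round for none and too close to call for 6; the count holds this pair too. Should a further pair of this class come up, take the gap in the gas phase as the estimate of the gap in the conductor-like model of toluene, usually to within 1.6 kcal/mol; against a gap's 0.8 kcal/mol, a barrier's own median move is 2.2 kcal/mol: twice as much or more; these numbers are on the change of medium alone, not on how true the continuum model is. Here the gap moves by 0.1 kcal/mol and so lies within the 1.6 kcal/mol that eight of ten keep; the pair's order holds: the cyclopentyl member has the lower barrier in the gas phase and in the conductor-like model of toluene.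

How often such an estimate holds was counted on some computed cases of the class; for further cases it may hold less often.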